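The reaction as drawn is `[CH:9]#[N+:5][NH-:3].N#Cc1cccc([C:4]#[CH:6])c1>>N#Cc1cccc(-[c:4]2[cH:9][n:5][nH:3][cH:6]2)c1`. In `[CH:9]#[N+:5][NH-:3]`, C9 carries one hydrogen and is joined to N5, which bears the positive formal charge; N5 is joined in turn to N3, which carries one hydrogen and the negative formal charge. In `[CH:6]#[C:4]c1cccc(C#N)c1`, the alkyne end C6 carries a hydrogen, while C4 carries the benzene ring, which has a cyano group meta to the alkyne.

As drawn, from left to right, this step is a 1,3-dipolar cycloaddition of a nitrile imine to an alkyne.

Two bonds form, C9-C4 and N3-C6. The product is drawn with a five-membered ring that holds two adjacent nitrogens. In that ring the aryl group stands on C4, next to C9, and C6 stands next to N3.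

The forecaster reasoned that a small, unsubstituted dipole would approach the alkyne easily. It argued that the aryl group on the alkyne would shrink the frontier orbital gap and help the step. The forecaster assumed that bending the alkyne and distorting the dipole would still cost energy. For the whole reaction, the forecaster reasoned that two pi bonds would be traded for two sigma bonds. It expected the ring to gain aromatic stabilisation and the dipole to lose its charge-separated character. It concluded that turning an alkyne into such a ring should be strongly exothermic.

The setting, unless another is named: electronic energy, ωB97M-V/def2-TZVP//B3LYP-D3(BJ)/def2-SVP, the gas phase, with a barrier measured from the separated molecules. The calculation places the saddle point at a barrier of 8.9 kcal/mol in electronic energy above the separated molecules at ωB97M-V/def2-TZVP//B3LYP-D3(BJ)/def2-SVP in the gas phase. The blind forecast of 12.0 kcal/mol for the barrier in electronic energy above the separated molecules at ωB97M-V/def2-TZVP//B3LYP-D3(BJ)/def2-SVP in the gas phase lies 3.1 kcal/mol over the calculated value.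

Keeping those geometries, the barrier in electronic energy above the separated molecules in the gas phase, always with the saddle point and the minima on both sides as optimised at B3LYP-D3(BJ)/def2-SVP, comes to 6.2 kcal/mol at B3LYP-D3(BJ)/def2-SVP, 9.3 kcal/mol at ωB97X-D/6-311+G(d,p), 11.0 kcal/mol at ωB97X-D/def2-TZVP and 8.9 kcal/mol at ωB97M-V/def2-TZVP. Set against the level of the geometry optimisation, from B3LYP-D3(BJ)/def2-SVP to ωB97X-D/6-311+G(d,p)//B3LYP-D3(BJ)/def2-SVP the barrier, counted from the separated molecules, rises by 3.1 kcal/mol; both barriers are in electronic energy in the gas phase. A second shift stands beside it: from B3LYP-D3(BJ)/def2-SVP to ωB97X-D/def2-TZVP//B3LYP-D3(BJ)/def2-SVP the barrier, counted from the separated molecules, rises by 4.8 kcal/mol; both barriers are in electronic energy in the gas phase.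

The step ends at a reaction energy of -107.8 kcal/mol in electronic energy between the minima at the two ends of the path at ωB97M-V/def2-TZVP//B3LYP-D3(BJ)/def2-SVP in the gas phase. The path also shows a reaction energy of -105.0 kcal/mol in electronic energy between the minima at the two ends of the path at B3LYP-D3(BJ)/def2-SVP in the gas phase. The calculation further holds a reaction energy of -111.4 kcal/mol in electronic energy between the separate, relaxed molecules of the two sides at ωB97M-V/def2-TZVP//B3LYP-D3(BJ)/def2-SVP in the gas phase. The blind forecast of -75.0 kcal/mol for the reaction energy in electronic energy between the separate, relaxed molecules of the two sides at ωB97M-V/def2-TZVP//B3LYP-D3(BJ)/def2-SVP in the gas phase lies 36.4 kcal/mol over the calculated value.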